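`C[CH2:2][CH2:4][N:1]1C[CH2:5]1`

Start with the bookkeeping, and do it by atom labels. C2-C4 breaks, C5-H5 breaks, and C2-H5 forms. That is the whole list of bonds made and broken as drawn, so you can already see what travels where: H5 leaves the ring carbon C5 and ends up on C2, while C2 lets go of C4.

Now look at the molecule that has to do this. The reactant is `CCCN1CC1`, with labels `C[CH2:2][CH2:4][N:1]1C[CH2:5]1`. You have a three-membered ring holding the nitrogen N1, and on N1 a propyl chain. C4 is the chain carbon bonded to N1, C2 is its neighbour, and a methyl group closes the chain. What comes out? Two fragments. The methyl group and C2, now carrying the former H5, depart as `CC`. What stays is `[CH2-:4][N+:1]1=[CH:5]C1`, in which the ring survives, N1 is drawn with a positive formal charge and a double bond to C5, and C4 remains on N1 as a methylene end with a negative formal charge. The full equation is `C[CH2:2][CH2:4][N:1]1C[CH2:5]1>>C1[N+:1]([CH2-:4])=[CH:5]1.C[CH3:2]`.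

Where do the structures come from? The saddle point and the minima on both sides of it were optimised at B3LYP-D3(BJ)/def2-SVP, and every other level you will hear about is a single point on those structures.

So the questions for today are these. How high is the barrier of this step at the level that found the geometries? What does each of the other levels give for it? And how far does each number stand from the first?

Before any energy, the convention: barriers are counted from the minimum at the reactant end of the path; unless something else is named they are given in electronic energy, in the gas phase, at B3LYP-D3(BJ)/def2-SVP.

Now the barriers, taken one level after another: keeping the structures of the saddle point and of the minima on both sides as B3LYP-D3(BJ)/def2-SVP gave them, the barrier in electronic energy above the minimum at the reactant end of the path in the gas phase is 87.8 kcal/mol at B3LYP-D3(BJ)/def2-SVP, 87.5 kcal/mol at B3LYP/def2-SVP, 96.2 kcal/mol at M06-2X/def2-TZVP and 96.7 kcal/mol at ωB97M-V/def2-TZVP.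

What about the energy between the two ends of the path? At the level of the geometries, the step has a reaction energy in electronic energy between the minima at the two ends of the path at B3LYP-D3(BJ)/def2-SVP in the gas phase that comes to 53.0 kcal/mol. With the dispersion term left out, you find a reaction energy in electronic energy between the minima at the two ends of the path at B3LYP/def2-SVP//B3LYP-D3(BJ)/def2-SVP in the gas phase that comes to 51.0 kcal/mol. The third level in our order yields a reaction energy in electronic energy between the minima at the two ends of the path at M06-2X/def2-TZVP//B3LYP-D3(BJ)/def2-SVP in the gas phase that comes to 58.0 kcal/mol. The fourth comes with a reaction energy in electronic energy between the minima at the two ends of the path at ωB97M-V/def2-TZVP//B3LYP-D3(BJ)/def2-SVP in the gas phase that comes to 59.6 kcal/mol.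

Now the shifts in the barrier, in the same order of levels. What does the dispersion term do here? The answer for this saddle point: at B3LYP-D3(BJ)/def2-SVP, in electronic energy, the D3(BJ) dispersion term moves the barrier, counted from the minimum at the reactant end of the path, by 0.3 kcal/mol, which counts as about the same. Next in line, in electronic energy in the gas phase, the change from B3LYP-D3(BJ)/def2-SVP to M06-2X/def2-TZVP//B3LYP-D3(BJ)/def2-SVP raises the barrier, counted from the minimum at the reactant end of the path, by 8.4 kcal/mol. And for the remaining level, in electronic energy in the gas phase, the change from B3LYP-D3(BJ)/def2-SVP to ωB97M-V/def2-TZVP//B3LYP-D3(BJ)/def2-SVP raises the barrier, counted from the minimum at the reactant end of the path, by 8.9 kcal/mol.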